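`FC(F)[C:5]#[N+:9][S-:7].C/[N:2]=[CH:6]/CC(F)(F)F`

Which bonds have to be made and broken among C5, N9, S7, N2 and C6? Read them off the drawing: `FC(F)[C:5]#[N+:9][S-:7].C/[N:2]=[CH:6]/CC(F)(F)F>>C[N:2]1[S:7][N:9]=[C:5](C(F)F)[C@H:6]1CC(F)(F)F`. The step drawn here, read from left to right, is a 1,3-dipolar cycloaddition of a nitrile sulfide to an imine. This way round is one of two ways in which these two partners could add; calculation alone does not settle which way such partners take in an experiment.

What do you have on the left? One molecule is the nitrile sulfide: a difluoromethyl group on C5, a triple bond from C5 to N9, and S7 on N9, with a formal plus charge on N9 and a formal minus charge on S7. The other is the imine: N2 carries a methyl group and is double-bonded to C6, and C6 carries one hydrogen and a methylene bearing a trifluoromethyl group. And on the right? One neutral molecule with a ring of five atoms, in the order N2, S7, N9, C5, C6. Which bonds are new? C5-C6 joins the nitrile carbon to the imine carbon, and S7-N2 joins the sulfur to the imine nitrogen. Is anything broken? No atom leaves its partner: C5-N9, triple on the left, is a double bond on the right, and C6-N2 drops to a single bond. In the product, C6 is a stereocentre, drawn with one defined configuration, and neither S7 nor N9 carries a formal charge.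

By reaction energy is meant the difference between the separate, relaxed molecules of the two sides; the geometries come from B3LYP-D3(BJ)/def2-SVP and stay the same at both levels; electronic energies in the gas phase are used throughout. This step's reaction energy is -37.3 kcal/mol at B3LYP-D3(BJ)/def2-SVP and -46.0 kcal/mol at ωB97M-V/def2-TZVP: a shift of -8.7 kcal/mol. In this class, with 69 steps counted, the shift has its median at -5.4 kcal/mol; -6.8 kcal/mol to -4.4 kcal/mol holds eight of ten; this step, not one of those counted, lies under that span. For a further step of this class, the reaction energy at ωB97M-V/def2-TZVP is estimated as the one at B3LYP-D3(BJ)/def2-SVP less 5.4 kcal/mol, with a margin of 1.4 kcal/mol, as far as that span reaches from the median; the margin tells how well the one level can stand in for the other in this class, not how accurate either is. This step by the rule: -37.3 kcal/mol less 5.4 kcal/mol comes to -42.7 kcal/mol, against -46.0 kcal/mol at ωB97M-V/def2-TZVP; the two values lie 3.3 kcal/mol apart, outside the margin.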